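At the reactant end of the path the atoms are still bonded as drawn on the left of `N#CC[N:5]=[N+:9]=[N-:1].COc1ccc(C[C:2]#[CH:8])cc1>>COc1ccc(C[c:2]2[n:1][n:9][n:5](CC#N)[cH:8]2)cc1`. The left side holds two molecules. One is an azide, a chain of three nitrogens: N5 carries the cyanomethyl group, N9 is the central atom with the formal positive charge, and N1 is the terminal atom with the formal negative charge. The other is a terminal alkyne: C8 is the end carbon and carries a hydrogen, while C2 carries a methylene group that links it to a benzene ring with a methoxy group opposite that link. Each molecule is neutral overall.

The right side of the drawing holds one molecule, and every atom of the left side appears in it. It contains a five-membered ring of three nitrogens and two carbons. Two bonds form: N5-C8 and N1-C2. Around the new ring the atoms run C2, N1, N9, N5, C8. N9 gains no new partner and stays between N1 and N5. C8 keeps its hydrogen, the cyanomethyl group stays on N5, and the methylene group stays on C2. The cyano and methoxy groups are drawn alike on both sides.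

The step drawn here, read from left to right, is a 1,3-dipolar cycloaddition of an azide to an alkyne.

The drawing leaves open the height of the path and the place of its summit. This account keeps to what the calculation shows along this one path. Barriers are counted from the complex of the two partners; unless something else is named they are given in electronic energy, in the gas phase, at B3LYP-D3(BJ)/def2-SVP. Bond orders are Wiberg bond orders in the IAO basis and charges are IAO charges.

Take first the two pairs of atoms that the drawing joins, N5 with C8 and N1 with C2. The point at 3% of the stretch of the path in which the bonds change has an electronic energy at B3LYP-D3(BJ)/def2-SVP in the gas phase of 16.1 kcal/mol above the complex of the two partners, with 2.47 Å for N5-C8 (bond order 0.08), 2.51 Å for N1-C2 (0.08).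

Where does the transition state lie? The transition state lies at 29% of the stretch of the path in which the bonds change.

How high is the summit? The calculation gives a barrier of 21.0 kcal/mol at B3LYP-D3(BJ)/def2-SVP in the gas phase, in electronic energy, above the complex of the two partners. Beside it stands a barrier of 24.5 kcal/mol at ωB97M-V/def2-TZVP//B3LYP-D3(BJ)/def2-SVP in the gas phase, in electronic energy, above the complex of the two partners.

How far have the bond changes come at the transition state? Judged by how far the bond changes have come at the transition state, 21% on average (under 40% early, over 60% late), the transition state is early; the per cent of the stretch says where it lies on the way, which is another measure.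

Turn again to the atoms N5, C8, N1 and C2. The point at 74% of the stretch of the path in which the bonds change has an electronic energy at B3LYP-D3(BJ)/def2-SVP in the gas phase of 14.9 kcal/mol below the complex of the two partners, with 1.75 Å for N5-C8 (bond order 0.87), 1.61 Å for N1-C2 (0.97).

At 74% of that stretch the path is not yet at its end: the energy there lies 53.0 kcal/mol above the minimum at the product end of the path. The step has a -67.9 kcal/mol reaction energy at B3LYP-D3(BJ)/def2-SVP in the gas phase, in electronic energy, between the minima at the two ends of the path.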